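Look at the reactant `CC(C)(C)/[CH:6]=[CH:4]/[O:5][CH2:8]/[CH:1]=[CH:2]\C` and ask what sits on the reacting atoms. C6 carries a tert-butyl group, and C6 is drawn with a double bond to C4. C4 is bonded to the ether oxygen O5, which is bonded to the methylene carbon C8. C8 is attached to C1, and C1 is drawn with a double bond to C2, which bears a methyl group. Now look at the product `CC(C)(C)[C@H:6]([C@@H:2](C)[CH:1]=[CH2:8])[CH:4]=[O:5]`. C6-C2 forms, and O5-C8 breaks. C4-O5 rises to a double bond, which gives the aldehyde group, and C8-C1 rises to a double bond as well. C6-C4 drops to a single bond, and C1-C2 drops to a single bond. At the transition state the reacting atoms form a ring of six atoms, and its shape is a boat.

What would you say from the structures alone? A forecaster who saw no number expected one saddle point and no intermediate on the way. The forecaster reasoned that the boat arrangement would cost extra energy compared with a chair. It reasoned that the alkyl groups on both ends of the new bond would add to that cost, so it expected a barrier at the upper end of its range. On the sequence, the forecaster argued that the oxygen lone pair should support the departing allyl fragment. The forecaster thought that the two alkyl groups would hold back the closing of the new carbon-carbon bond. The cleavage was therefore expected to change earlier than the bond formation. The forecaster judged that advanced cleavage and lagging formation would balance out, so that the saddle point should sit in the middle of the path.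

Now walk the path with me. Two conventions come before anything else. On energies: unless something else is named, an energy here is an electronic energy at B3LYP-D3(BJ)/def2-SVP in the gas phase, and a barrier is counted from the minimum at the reactant end of the path. On bonds: by bond order is meant the Wiberg bond order in the IAO basis.

Where is the top, and where do the two bonds stand there? Keep your eye on the distance between C6 and C2 and on the link from O5 to C8: at 41% of the stretch of the path in which the bonds change the electronic energy at B3LYP-D3(BJ)/def2-SVP in the gas phase is 30.6 kcal/mol above the minimum at the reactant end of the path, with C6-C2 at 2.52 Å (bond order 0.26), O5-C8 at 2.05 Å (0.34). This point is the saddle, and the calculation assigns it a barrier of 30.6 kcal/mol in electronic energy above the minimum at the reactant end of the path at B3LYP-D3(BJ)/def2-SVP in the gas phase. A single-point energy on the same geometry yields a barrier of 36.9 kcal/mol in electronic energy above the minimum at the reactant end of the path at ωB97M-V/def2-TZVP//B3LYP-D3(BJ)/def2-SVP in the gas phase. As to the height, the blind forecast of 32.0 kcal/mol for the barrier in electronic energy above the minimum at the reactant end of the path at B3LYP-D3(BJ)/def2-SVP in the gas phase came out 1.4 kcal/mol too high, which counts as a hit.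

Which bond is the one to watch at the saddle? At the transition state, C6-C2 is less advanced than O5-C8. Regarding the sequence over the whole stretch, the blind forecast that O5-C8 would change before C6-C2 along the path holds: along the path C6-C2 lags behind O5-C8. The forecast that the transition state would be central holds: judged by how far the bond changes have come, the transition state is central.

Next, go to the product end and look at the same two pairs of atoms once more. In the computed path, at 97% of the stretch of the path in which the bonds change the electronic energy at B3LYP-D3(BJ)/def2-SVP in the gas phase is 7.4 kcal/mol above the minimum at the reactant end of the path, with C6-C2 at 1.80 Å (bond order 0.84), O5-C8 at 2.55 Å (0.02).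

One question is left: how many stages does the path have? The blind forecast that the path would run in one stage holds: the path runs in one stage.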